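A: The step as drawn is `Cc1cccc2c(Oc3ccc(/C=C/[C:7](=O)/[CH:5]=[CH:4]/c4cc([N+](=O)[O-])ccc4Cl)cc3)ncnc12.OCC[S-:9]>>Cc1cccc2c(Oc3ccc(/C=C/[C:7]([O-])=[CH:5]/[C@@H:4](c4cc([N+](=O)[O-])ccc4Cl)[S:9]CCO)cc3)ncnc12`. C4 carries one hydrogen and a benzene ring with a chlorine ortho and a nitro group meta to C4. C5 stands next to C4 and links it to the carbonyl carbon C7, whose other side bears a second double bond that leads to the aryl ether. The sulfur S9 bears the negative charge, on a two-carbon chain that ends in a hydroxyl group.

B: What must change?

A: C4-S9 forms, C5-C4 and the carbonyl bond at C7 each drop to a single bond, and C7-C5 becomes double. In the product the oxygen on C7 bears the negative charge. The drawing shows a conjugate addition of a thiolate to an unsaturated carbonyl compound.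

B: What would one expect for the barrier from the structures?

A: The forecaster expected the chloro and nitro groups to make C4 more electrophilic and so lower the barrier. Against this, attack should cost the conjugation between the C5-C4 double bond and the ring. The forecaster thought the reactant pair would be fairly strongly bound, because the anion could sit against the electron-poor ring and vinyl hydrogens. The hydroxyl group should also bind to sulfur, which would tame the nucleophile slightly. The forecaster reasoned that this contact must be partly reorganised at the transition state, and it concluded that a real barrier should remain.

B: And the forming bond at the transition state?

A: The forecaster reasoned that charge transfer comes early and that C4 need only start to pyramidalise, so the forming bond should be long there. The calculation finds C4-S9 of length 2.38 Å at the saddle point, set beside C4-S9 measuring 1.87 Å at the product end of the path. As to that distance, the blind forecast of 2.45 Å for C4-S9 at the saddle point was 0.07 Å too long. GFN2-xTB provided charges and Wiberg bond orders. Here the calculation places a C4-S9 bond order of 0.35 in the transition state, with a C5-C4 bond order of 1.46 and a C7-C5 bond order of 1.20.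

B: Which partner gives electrons?

A: The hydroxyethanethiolate has given up electron density at the transition state, and the substrate has taken up electron density at the saddle point.

B: How high does the barrier lie?

A: Behind both geometries and energies stands OrbMol v2, a neural network potential. The potential aims to copy ωB97M-V with def2-TZVPD. Energies and geometries both carry a correction from a small network trained on similar steps at the potential's target DFT level. Energies are gas-phase electronic energy, counted from the complex of both partners. The calculation arrives at a barrier that comes to 1.5 kcal/mol. The blind guess of 7.0 kcal/mol for the barrier ended up 5.5 kcal/mol too high. The start is one located arrangement of the partners, in one conformer, which need not be the lowest.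

B: And where does the step stop?

A: The step closes with a reaction energy that comes to -4.8 kcal/mol between the two end minima. A hydrogen bond that is not drawn joins a hydroxyl hydrogen of the hydroxyethanethiolate to S9 at the start and at the saddle point. One barrier of the step, forward or back, is near the method's error. The saddle point lies below the separated partners.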